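Start with the ring of atoms in which the bonds change, and read it off the reaction as drawn: `COC(=O)[C:2](C#N)=[N+:5]=[N-:8].N#C[CH:9]=[CH2:3]>>COC(=O)[C@@:2]1(C#N)[N:5]=[N:8][CH2:3][C@H:9]1C#N`. Which atoms make up that ring? At the transition state the reacting atoms are C2, N5 and N8 of the diazo compound and C3 and C9 of acrylonitrile, five in all, and the shape of that transition state is s-cis.

What do you see on the diazo compound? C2 carries the methyl ester group and a cyano group. It is joined to N5, which bears the formal plus charge, and N5 is joined to the end nitrogen N8, which bears the formal minus charge. You have a chain of three atoms, with C2 and N8 as its two ends.

And acrylonitrile? C9 bears the cyano group and one hydrogen, C3 is the methylene end, and a double bond joins the two.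

Which end meets which? Read the product: C2 is bonded to C9, and N8 is bonded to C3. So two bonds form, C2-C9 and N8-C3, in the same step, and a ring closes through C2, N5, N8, C3 and C9. C2-N5 drops to a single bond, and C9-C3 drops to a single bond. The product draws N5 and N8 with a double bond between them and carries no formal charges.

Now look at the new ring carbons. C2 has four bonds to carbon and nitrogen: the ester carbon, the cyano carbon, N5 and C9. C9, bonded to C2, still bears its cyano group, and C3 is the ring methylene between N8 and C9. Both C2 and C9 are drawn as stereocentres. The ester group and the two cyano groups come through unchanged as drawn.

How high is the barrier to forming these two bonds?

No structure was relaxed in a solvent: each number there rests on single points at the gas-phase geometries and is set against the gas phase; energies are electronic, at B3LYP-D3(BJ)/def2-SVP, the barrier counted from the complex of the two partners; 0.5 kcal/mol or less counts as about the same. The calculation gives this step a barrier of 22.2 kcal/mol in the gas phase. With the conductor-like model, acetonitrile raises the barrier by 0.3 kcal/mol; toluene raises it by 0.1 kcal/mol: both count as about the same as in the gas phase. With SMD, acetonitrile lowers the barrier by 0.6 kcal/mol; toluene lowers it by 0.2 kcal/mol: the second counts as about the same as in the gas phase. For acetonitrile SMD leaves the barrier 0.9 kcal/mol below the conductor-like model's, the larger of the two gaps between the models. The charges are IAO charges. The labelled atoms are the diazo carbon C2, the nitrogens N5 and N8, and the alkene carbons C3 and C9: at them C2-C9 and N8-C3 form, while C2-N5 and C9-C3 each drop to a single bond. The labelled atoms bear 0.23 e less charge, whatever its sign, at the transition state than at the reactant end of the path. Take 100 steps computed alike whose labelled atoms bear over 0.10 e less charge, signs aside, at the transition state: acetonitrile in the conductor-like model lowers the barrier in 31 of them, leaves it about the same in 38 and raises it in 31; this step is among the 38 with about the same barrier; in SMD acetonitrile lowers this step's barrier.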